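You have two bonds to make in this step, so read them off the drawn reaction: in `C/[N:3]=[N+:7](\C)[N-:4]c1c(F)c(F)c(F)c(F)c1F.Br[C:8]#[CH:6]>>C[N:3]1[N:7](C)[N:4](c2c(F)c(F)c(F)c(F)c2F)[C:8](Br)=[CH:6]1`, N3-C6 and N4-C8 form, and no bond breaks as drawn. As drawn, from left to right, this step is a 1,3-dipolar cycloaddition of an azimine to an alkyne.

What do you have on the left? One molecule is an open chain of three nitrogens, N3, N7 and N4. N7 stands in the middle of the chain, carries a methyl group and the formal positive charge, and is joined to N3 by a double bond. N3, at one end, carries a methyl group of its own. N4, at the other end, carries the formal negative charge and a pentafluorophenyl group, a benzene ring with a fluorine on each of its five free positions. The other molecule has two carbons, C8 and C6, joined by a triple bond. C8 bears a bromine and C6 bears a hydrogen.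

Which end of the chain meets which carbon? The labels tell you. N3, the end with the methyl group, bonds to C6, the carbon with the hydrogen. N4, the end with the pentafluorophenyl group, bonds to C8, the carbon with the bromine.

And what becomes of the multiple bonds? The double bond N3-N7 drops to a single bond, and the triple bond C6-C8 becomes a double bond.

What is new in the product? You now have a ring of five atoms, neutral as drawn, with a methyl group on each of N3 and N7, the pentafluorophenyl group on N4, and the bromine on C8.

On geometries from B3LYP-D3(BJ)/def2-SVP throughout: electronic energies in the gas phase, with barriers from the separated molecules. The barrier of this step: 11.8 kcal/mol at B3LYP-D3(BJ)/def2-SVP; 18.7 kcal/mol at ωB97M-V/def2-TZVP; the move, +6.9 kcal/mol. For that change the class's median is +6.0 kcal/mol over 255 steps computed alike; eight of ten lie between +3.8 kcal/mol and +7.3 kcal/mol; this step lies inside that span. Add the class's median to a barrier at B3LYP-D3(BJ)/def2-SVP: in eight of ten or more of these steps the sum lay within 2.2 kcal/mol of the barrier at ωB97M-V/def2-TZVP; on a next step of the class allow for as much. This step's own sum, 17.8 kcal/mol, misses its barrier at ωB97M-V/def2-TZVP by 0.9 kcal/mol: within the allowance.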